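`N#C[C:3](=O)[C:4]#[N:6]`

I start where the forecaster started. The forecaster thought of a shift of C3 from one end of a cyano group to the other end. The structures say as much. The reactant is `N#C[C:3](=O)[C:4]#[N:6]`. The product is `N#C[C:3](=O)[N+:6]#[C-:4]`. C3 is the carbonyl carbon, and it carries one oxygen and two cyano groups. One cyano group stays as it is. In the other one, C3-C4 breaks. C3-N6 forms. The drawn triple bond from C4 to N6 stands on both sides of the arrow, with formal charges on the two atoms in the product. Three atoms react, so they make a ring of three at the saddle point.

Now the forecaster's picture of that saddle point. The forecaster pictured C3 bridging the cyano unit side-on, and it reasoned that both partial bonds would be long. It expected the geometry to be set by the bridging motif, since the cyano unit should be small and rigid. The forecaster reasoned that the breaking bond would be stretched from a normal single bond. It expected the forming bond to be slightly shorter, because bonds from carbon to nitrogen should be shorter by nature. The forecaster judged that both partial bonds would be about equally developed, so it guessed a central transition state.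

Then the height. The forecaster argued that the oxygen and the second cyano group would pull electrons away from C3. It expected that this would leave C3 a poor partner for the nitrogen end, and that the product would lie above the reactant. The forecaster reasoned that this should push the barrier up. Against that, the forecaster held that the trigonal C3 could bridge the triple bond with its pi orbital, which should make the shift easier than on a saturated carbon. It balanced the two and committed to one number.

I move on to the calculation, geometry before energy. I begin at the start of the path, where the calculation gives C3-C4 at 1.47 Å at the reactant end of the path. At the far end it gives C3-N6 at 1.39 Å at the product end of the path. In between I want the saddle point, and the calculation finds lengths of 1.79 Å for C3-N6 and 1.79 Å for C3-C4 at the transition state. The ring of three atoms is there. The stationary point has a single imaginary frequency of 538i cm-1. How is that motion shared out? In the calculation, of the stretching of the two forming and breaking bonds in the imaginary mode, C3-N6 makes up 53%.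

Next I ask how much bonding is left. A word on terms: by bond order is meant the Wiberg bond order in the IAO basis, by charge the IAO charge, at B3LYP-D3(BJ)/def2-SVP. The calculation gives C3-N6 with a bond order of 0.42 at the transition state and C3-C4 with a bond order of 0.48. The third edge of the ring shows up as C4-N6 with a bond order of 2.44. For the progress as a whole, the two forming and breaking bonds have made 46% of their change in bond order on average. As for the course of the path, the path has a single stage.

What about charge on the migrating carbon? The calculation gives a charge of 0.34 e on C3 at the reactant end of the path. At the saddle point it gives a charge of 0.44 e on C3 at the transition state.

Now I need energies. The convention comes once: the level is ωB97M-V/def2-TZVP//B3LYP-D3(BJ)/def2-SVP in the gas phase and the energies are given in electronic energy, unless something else is named; a barrier is counted from the minimum at the reactant end of the path. The calculation gives a 44.0 kcal/mol barrier in electronic energy above the minimum at the reactant end of the path at ωB97M-V/def2-TZVP//B3LYP-D3(BJ)/def2-SVP in the gas phase. I check how the number depends on the method, and on this one geometry the barrier in electronic energy above the minimum at the reactant end of the path in the gas phase comes to 49.3 kcal/mol at B3LYP-D3(BJ)/def2-SVP, 44.5 kcal/mol at M06-2X/def2-TZVP and 44.0 kcal/mol at ωB97M-V/def2-TZVP. For the balance between the two ends, the calculation gives a reaction energy of 10.8 kcal/mol in electronic energy between the minima at the two ends of the path at ωB97M-V/def2-TZVP//B3LYP-D3(BJ)/def2-SVP in the gas phase.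

I go through the guesses one at a time. On the forming bond: the blind forecast of 1.80 Å for C3-N6 at the transition state came out 0.01 Å too long, which counts as a hit. On the breaking bond: the forecast of 1.85 Å for C3-C4 came out 0.06 Å too long, which counts as a hit. On the place of the saddle point along the path: the blind forecast that the transition state would be central holds: this is a central transition state. On the height: the blind forecast of 52.0 kcal/mol for the barrier in electronic energy above the minimum at the reactant end of the path at ωB97M-V/def2-TZVP//B3LYP-D3(BJ)/def2-SVP in the gas phase came out 8.0 kcal/mol too high.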